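Start with the groups that you can read off the drawing, on and next to the reacting atoms: `Clc1ccc(-[n:9]2[n:4][n:7][c:6](-c3ccccc3)[n:8]2)cc1>>Clc1ccc([N-:9][N+:8]#[C:6]c2ccccc2)cc1.[N:4]#[N:7]`. The step drawn here, read from left to right, is a loss of dinitrogen from a 2,5-disubstituted tetrazole to a nitrile imine. What do you have on the left? One neutral molecule, built round a ring of five atoms, four of them nitrogen and one carbon. Walk round that ring with the labels: N9, N4, N7, C6, N8, and back to N9. Which groups does it carry? N9 bears a chlorophenyl group, with the chlorine para to the point of attachment. C6 bears an unsubstituted phenyl group. N4, N7 and N8 carry no substituent at all. N8 stands between the two substituted ring atoms, bonded to both, and the pair N4 and N7 forms the other path between them.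

On the right you have two molecules, and the ring is gone. Which bonds change? Two bonds break: C6-N7 and N9-N4. Those two cuts take N4 and N7 out of the ring as one unit. N4-N7, a ring bond on the left, is drawn as a triple bond in dinitrogen, the second product. What remains is an open chain, running from the chlorophenyl group through N9 and N8 to C6 with its phenyl group. C6-N8 is drawn there as a triple bond. N8 carries a formal positive charge, and N9 a formal negative charge. Does either six-membered ring take part? Neither one has a bond among the changes, and both come through as drawn.

Both barriers are electronic energies in the gas phase, counted from the reactant at its lowest located minimum, on geometries from B3LYP-D3(BJ)/def2-SVP. +1.8 kcal/mol: by so much this step's barrier moves from M06-2X/def2-TZVP, 44.8 kcal/mol, to ωB97M-V/def2-TZVP, 46.6 kcal/mol. For that change the class's median is +1.2 kcal/mol over 125 steps computed alike; eight of ten lie between +0.7 kcal/mol and +1.9 kcal/mol; this step lies inside that span. In eight of ten or more of these steps the class's median, added to the barrier at M06-2X/def2-TZVP, gave the barrier at ωB97M-V/def2-TZVP to within 0.7 kcal/mol: on a next step of the class computed alike allow for that much. For this step too the sum came within the allowance: 46.0 kcal/mol, 0.6 kcal/mol from its barrier at ωB97M-V/def2-TZVP.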